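Looking at the two structures, the forecaster thought at once of a double hydrogen transfer with nothing present to help it along. The forecaster reasoned that the alcohol would have to hand over one hydrogen from carbon and one from oxygen in a single uncatalysed event. The forecaster pictured both hydrogens bridging across a ring between centres that it expected to interact only weakly.

Notes on the drawing, for later. The reaction is `C[CH2:4][OH:8].C[C:6]#[N:9]>>C[CH:4]=[O:8].C/[CH:6]=[N:9]/[H]`. To fix the names: partner A is `C[CH2:4][OH:8]`, which bears O8, H4, C4 and H8, and partner B is `C[C:6]#[N:9]`, which bears C6 and N9. Four bonds to hydrogen change. C4-H4 breaks and O8-H8 breaks on the alcohol. H4-C6 forms and N9-H8 forms on the nitrile. The products are `C[CH:4]=[O:8]` and `[H]/[N:9]=[CH:6]/C`. The reacting atoms C4, H4, C6, N9, H8 and O8 close a ring of six at the transition state.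

How the forecaster got to its guesses. The forecaster judged the nitrile carbon to be a reluctant taker of a hydride-like hydrogen. It reasoned that negative charge building on the nitrogen would find relief only once the hydroxyl hydrogen had arrived. On the alcohol side, the forecaster thought the methyl group and the oxygen would help the carbinol carbon somewhat as its hydrogen left. The forecaster expected the overall step to cost energy, and it concluded that the barrier should therefore be high. From the same expected cost, the forecaster inferred that the transition state should be late. The forecaster expected the carbon-to-carbon hydrogen to have travelled to the midpoint or beyond. It reasoned that the nitrogen would become basic only as the triple bond was disturbed, so the hydrogen on oxygen should be stretched by a smaller amount.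

Now the calculation, geometry first. At the start the alcohol has C4-H4 measuring 1.11 Å at the reactant end of the path and O8-H8 measuring 0.97 Å. The saddle point shows H4-C6 at 1.37 Å and N9-H8 at 1.24 Å and C4-H4 at 1.36 Å and O8-H8 at 1.22 Å at the transition state. One convention before going on: by bond order is meant the Wiberg bond order in the IAO basis, by charge the IAO charge, at B3LYP-D3(BJ)/def2-SVP. For the hydrogen moving between the carbons, at the transition state, C4-H4 and H4-C6 are about equally far along. For the hydrogen moving from oxygen to nitrogen, at the transition state, O8-H8 and N9-H8 are about equally far along. Over the whole set, the four forming and breaking bonds have made 50% of their change in bond order on average at the transition state, and the calculation gives a synchronicity of 0.98 at the transition state. As for the course of events, the path runs in one stage. The two heavy-atom bonds of the ring show a bond order of 1.32 for C4-O8 at the transition state and a bond order of 2.32 for C6-N9. On the flow of electrons between the molecules, partner B has taken up 0.10 e of charge at the transition state.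

Then the energies. The convention: what follows is electronic energy at ωB97M-V/def2-TZVP on geometries from B3LYP-D3(BJ)/def2-SVP in the gas phase wherever nothing else is named, with each barrier counted from the complex of the two partners. For the climb the calculation gives a barrier of 44.2 kcal/mol in electronic energy above the complex of the two partners at ωB97M-V/def2-TZVP//B3LYP-D3(BJ)/def2-SVP in the gas phase. For the balance across the step it gives a reaction energy of 8.2 kcal/mol in electronic energy between the minima at the two ends of the path at ωB97M-V/def2-TZVP//B3LYP-D3(BJ)/def2-SVP in the gas phase. What does it cost to bend each molecule into its shape at the saddle point? Here the 52.7 kcal/mol of electronic energy to distort partner A, the 14.9 kcal/mol of electronic energy to distort partner B and the electronic interaction energy of -40.0 kcal/mol between them add up to the barrier of 27.6 kcal/mol in electronic energy above the separated molecules at B3LYP-D3(BJ)/def2-SVP in the gas phase. Side by side, the electronic distortion energy of partner A at B3LYP-D3(BJ)/def2-SVP in the gas phase, 52.7 kcal/mol, is larger than that of partner B, 14.9 kcal/mol.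

Verdicts, item by item. On the height: the blind forecast of 50.0 kcal/mol for the barrier in electronic energy above the complex of the two partners at ωB97M-V/def2-TZVP//B3LYP-D3(BJ)/def2-SVP in the gas phase came out 5.8 kcal/mol too high. On where the saddle point sits along the path: the blind forecast that the transition state would be late does not hold: this is a central transition state. On the breaking bond at carbon: the blind forecast of 1.40 Å for C4-H4 at the transition state came out 0.04 Å too long, which counts as a hit. On the breaking bond at oxygen: the forecast of 1.20 Å for O8-H8 came out 0.02 Å too short, which counts as a hit.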